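The step is drawn as `COC(=O)[C@:7]12[C@@H](Cl)[C@H](C)[C@H:2]([CH:6]=[CH:9]1)[O:1][C:4]2=O>>COC(=O)[C:7]1=[CH:9][CH:6]=[CH:2][C@@H](C)[C@@H]1Cl.O=[C:4]=[O:1]`. On the left, C7 carries the ester group and is joined to the lactone carbonyl carbon C4. C2 carries the oxygen O1, and O1 is joined to C4, so C4 and O1 form a bridge between C7 and C2. The alkene carbons C6 and C9 link C2 and C7 on the other side. The carbon next to C7 bears the chlorine, and the carbon next to C2 bears the methyl group.

What kind of step is this? As drawn, from left to right, this step is a retro-Diels-Alder loss of carbon dioxide from the bicyclic adduct of a 2-pyrone and an alkene.

Which bonds change? C7-C4 breaks and C2-O1 breaks, and the bridge leaves as carbon dioxide, where O1-C4 rises to a double bond. In the ring of six carbons left behind, C7-C9 and C6-C2 each rise to a double bond, and C9-C6 drops to a single bond.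

What should this cost? The forecaster reasoned that an s-trans ester group on C7 would stabilise that carbon less well than the other arrangement. It expected a higher barrier from this. It reasoned that the very strong bonds of carbon dioxide should still drive the loss of the bridge.

And what should the whole step yield? The forecaster reasoned that the loss of two sigma bonds would be repaid by one new pi bond, a second carbon-oxygen pi bond in carbon dioxide and a diene conjugated with the ester. It expected the electronic energy of the step to be downhill.

How high is the saddle point, then? Unless something else is named, an energy here is an electronic energy at ωB97M-V/def2-TZVP on geometries from B3LYP-D3(BJ)/def2-SVP in the gas phase, and a barrier is counted from the reactant at its lowest located minimum. The calculation finds a barrier in electronic energy above the reactant at its lowest located minimum at ωB97M-V/def2-TZVP//B3LYP-D3(BJ)/def2-SVP in the gas phase that comes to 36.1 kcal/mol. The blind forecast of 33.0 kcal/mol for the barrier in electronic energy above the reactant at its lowest located minimum at ωB97M-V/def2-TZVP//B3LYP-D3(BJ)/def2-SVP in the gas phase lies 3.1 kcal/mol under the calculated value.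

What do other levels make of the same structures? On the geometries optimised at B3LYP-D3(BJ)/def2-SVP, the saddle point's and those of the minima on both sides, the barrier in electronic energy above the reactant at its lowest located minimum in the gas phase comes to 29.0 kcal/mol at B3LYP-D3(BJ)/def2-SVP, 27.1 kcal/mol at B3LYP-D3(BJ)/def2-TZVP, 35.5 kcal/mol at M06-2X/6-311+G(d,p), 33.0 kcal/mol at PBE0-D3(BJ)/def2-TZVP and 36.1 kcal/mol at ωB97M-V/def2-TZVP.

Each of these can also be set against the level of the geometries. For a start, going from B3LYP-D3(BJ)/def2-SVP to B3LYP-D3(BJ)/def2-TZVP//B3LYP-D3(BJ)/def2-SVP, in electronic energy in the gas phase, lowers the barrier, counted from the reactant at its lowest located minimum, by 1.9 kcal/mol. Next, going from B3LYP-D3(BJ)/def2-SVP to M06-2X/6-311+G(d,p)//B3LYP-D3(BJ)/def2-SVP, in electronic energy in the gas phase, raises the barrier, counted from the reactant at its lowest located minimum, by 6.5 kcal/mol. Then, going from B3LYP-D3(BJ)/def2-SVP to PBE0-D3(BJ)/def2-TZVP//B3LYP-D3(BJ)/def2-SVP, in electronic energy in the gas phase, raises the barrier, counted from the reactant at its lowest located minimum, by 4.0 kcal/mol.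

What does a continuum around the molecule do to the barrier? One solvent is treated with two models. Going from the gas phase to a conductor-like polarizable continuum model of acetonitrile at B3LYP-D3(BJ)/def2-SVP, in electronic energy, lowers the barrier, counted from the reactant at its lowest located minimum, by 1.4 kcal/mol. Going from the gas phase to the SMD (solvation model based on density) continuum model of acetonitrile at B3LYP-D3(BJ)/def2-SVP, in electronic energy, lowers the barrier, counted from the reactant at its lowest located minimum, by 1.2 kcal/mol. A second solvent receives the same two models. Going from the gas phase to a conductor-like polarizable continuum model of toluene at B3LYP-D3(BJ)/def2-SVP, in electronic energy, moves the barrier, counted from the reactant at its lowest located minimum, by 0.6 kcal/mol, which counts as about the same. Going from the gas phase to the SMD (solvation model based on density) continuum model of toluene at B3LYP-D3(BJ)/def2-SVP, in electronic energy, moves the barrier, counted from the reactant at its lowest located minimum, by 0.4 kcal/mol, which counts as about the same.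

Where does the step lead? The path ends with a -15.7 kcal/mol reaction energy in electronic energy between the minima at the two ends of the path at ωB97M-V/def2-TZVP//B3LYP-D3(BJ)/def2-SVP in the gas phase. The same minima show a -20.9 kcal/mol reaction energy in electronic energy between the minima at the two ends of the path at B3LYP-D3(BJ)/def2-SVP in the gas phase. The separated sides show a -11.4 kcal/mol reaction energy in electronic energy between the separate, relaxed molecules of the two sides at ωB97M-V/def2-TZVP//B3LYP-D3(BJ)/def2-SVP in the gas phase. The blind forecast of -12.0 kcal/mol for the reaction energy in electronic energy between the separate, relaxed molecules of the two sides at ωB97M-V/def2-TZVP//B3LYP-D3(BJ)/def2-SVP in the gas phase lies 0.6 kcal/mol under the calculated value and counts as a hit.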